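What do the two molecules of `C/[CH:7]=[CH:5]/[O:9][B:6](C)C.C[CH:2]=[O:3]>>C[C@@H:7]([CH:5]=[O:9])[C@@H:2](C)[O:3][B:6](C)C` become, and which bonds between labelled atoms are new or gone on the product side?

A methyl group and a hydrogen sit on C7 of the boron enolate `C/[CH:7]=[CH:5]/[O:9][B:6](C)C`, at one end of its carbon-carbon double bond, and C5 at the other end carries a hydrogen and O9. O9 is bonded to B6, and two methyl groups sit on that boron atom. The second molecule, the aldehyde `C[CH:2]=[O:3]`, has a methyl group and a hydrogen on its carbonyl carbon C2, with O3 doubly bonded to C2. The product side is one molecule, `C[C@@H:7]([CH:5]=[O:9])[C@@H:2](C)[O:3][B:6](C)C`.

The step drawn here, read from left to right, is an aldol addition of a boron enolate to an aldehyde over a ring of six in which boron passes from the enolate's oxygen to the aldehyde's.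

C7-C2 forms between the enolate carbon and the aldehyde carbon, and B6-O3 forms between boron and the aldehyde oxygen. O9-B6 breaks, which leaves O9 bonded to C5 alone. C5-O9 rises to a double bond, so that C5 is the carbon of an aldehyde group in the product, and C7-C5 drops to a single bond. O3-C2 drops to a single bond, and O3 then bridges C2 and B6. C7 and C2, each with its methyl group, are both stereocentres in the product, and the drawing fixes the configuration at each.

The class is one in which two molecules become one; geometries, harmonic frequencies and energies are all computed at B3LYP-D3(BJ)/def2-SVP in the gas phase; the two reaction energies told here are taken between the separate, relaxed molecules of the two sides, as the product side's energy less the reactant side's. This step's reaction energy: -25.7 kcal/mol in electronic energy, -21.9 kcal/mol with zero-point energy; the correction is +3.8 kcal/mol. Every vibration keeps some energy even at absolute zero, its zero-point energy; where two molecules join, part of their translation and rotation turns into new vibrations, which add to the product side's zero-point energy. Across all classes, over 22,029 computed steps in which two molecules become one (none larger than 28 non-hydrogen atoms), the middle one of the corrections is +4.5 kcal/mol; four in five stay between +3.4 kcal/mol and +5.6 kcal/mol; for a step whose class is not counted, that gives: electronic reaction energy plus 4.5 kcal/mol, margin 1.1 kcal/mol. That count is mostly of cycloadditions, though, and a whole class of any kind can lie outside its margin. The 54 steps counted for this class have their median correction at +4.2 kcal/mol, and four in five of the corrections lie between +3.5 kcal/mol and +4.8 kcal/mol; this step lies inside that range. With the class known, add 4.2 kcal/mol to a further step's electronic reaction energy to get the one with zero-point energy, with a margin of 0.7 kcal/mol, as far as that range reaches from the median; a margin here is on the correction alone, not on the reaction energy's own accuracy. For this step the count of molecules alone leads to -21.2 kcal/mol, the calculation to -21.9 kcal/mol: a gap of 0.7 kcal/mol, inside the count's margin of 1.1 kcal/mol. By the class's median, -25.7 kcal/mol plus 4.2 kcal/mol, the estimate for this step is -21.5 kcal/mol: a gap of 0.4 kcal/mol to the computed -21.9 kcal/mol, inside the class's margin of 0.7 kcal/mol; on this step the class's rule is the closer of the two.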